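`[Pd+:2]([c:6]1c(N2CCN(C(=O)CC[C@H]3NC(=O)NC3=O)CC2)cccc1)(<-[P:1](C(C)C)(C(C)C)C(C)C)<-[OH:5][B-:3]1(OCCO1)[c:4]1ccc(F)cc1`

Next to Pd2 sit the aryl ring through C6, which carries a piperazine amide with a hydantoin tail on the neighbouring ring carbon, the phosphorus P1, and the hydroxyl oxygen O5, which is also bonded to B3. Here is the step: `[Pd+:2]([c:6]1c(N2CCN(C(=O)CC[C@H]3NC(=O)NC3=O)CC2)cccc1)(<-[P:1](C(C)C)(C(C)C)C(C)C)<-[OH:5][B-:3]1(OCCO1)[c:4]1ccc(F)cc1>>[Pd:2]([c:6]1c(N2CCN(C(CC[C@H]3NC(NC3=O)=O)=O)CC2)cccc1)(<-[P:1](C(C)C)(C(C)C)C(C)C)(<-[OH:5][B:3]1OCCO1)[c:4]1ccc(cc1)F`. The step is an aryl transfer from boron to palladium (a transmetalation). The phosphine is triisopropylphosphine, bound through P1. On B3 sit O5, the fluoroaryl ring through C4, and the oxygens of a five-membered ring with an ethylene link. The drawing leaves it out, but C4 bridges B3 and Pd2 from the start. This is a single step of the cycle, from a complex treated as already formed. C4 leaves B3 for Pd2. Both geometries and energies stem from a neural network potential named OrbMol v2.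

The forecaster saw only the drawing and took palladium for a cationic square-planar centre, its fourth site held weakly by C4, which still belonged to an electron-rich boronate with its B3-C4 bond polarised towards carbon, so the aryl looked primed to migrate. The forecaster then noted that the hydroxyl bridge through O5 held boron near the metal in a tight four-membered ring of Pd2, O5, B3 and C4, concluded that little reorganisation was needed, and settled on a modest barrier, with ring strain and the placing of C4 opposite the strongly donating phosphine as the main costs. The para fluorine and the piperazine tail struck the forecaster as minor, apart from some crowding by the ortho group on C6. For the energy of the step, the forecaster reasoned that charge separation collapsed as a cationic metal and an anionic boron became a neutral palladium diaryl and a neutral boron ester, and that in the gas phase this neutralisation and a full palladium-carbon bond outweighed the lost boron-carbon bond and the weakened O5 donor bond. The forecaster also counted boron regaining oxygen donation and committed to a clearly exothermic step. Finally, the forecaster pictured the saddle point as central to slightly early, with Pd2-C4 only modestly longer than its final value and B3-C4 stretched.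

Now the calculation, geometry first. At the saddle point C4 stands opposite P1, and O5 opposite C6. In the form it leaves Pd2-C4 is 2.48 Å, at the saddle point 2.16 Å, in the form it reaches 2.04 Å, and C4-B3 moves from 1.64 Å in the form it leaves to 1.97 Å at the saddle. In the form it leaves B3-O5 is 1.49 Å, at the transition state 1.43 Å, in the form it reaches 1.36 Å. In the form it leaves Pd2-C6 is 1.97 Å, at the saddle point 1.99 Å, in the form it reaches 1.98 Å. The total of the angles between the oxygens at B3 goes from 328° in the form it leaves to 340° at the transition state and to 360° in the form it reaches. The angle C6-Pd2-C4 reads 89° at the transition state, against 107° in the form it leaves and 83° in the form it reaches.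

Next, the energies. Gas-phase electronic energy is meant, counted from the starting form, except where stated. The step passes over a saddle point 12.5 kcal/mol above the start in electronic energy. The barrier belongs to a single starting conformer. The thermal treatment gives a free energy barrier of 12.3 kcal/mol at 298 K (low modes treated after Grimme). Counted from the start, the final form is 2.4 kcal/mol lower in electronic energy, and in free energy at 298 K, end minus start is -2.5 kcal/mol. The profile also holds 14.9 kcal/mol in electronic energy for the reverse step. The potential aims to copy ωB97M-V/def2-TZVPD.

Time to grade the forecast. The forecast of 9.0 kcal/mol for the barrier in electronic energy lay 3.5 kcal/mol too low. The forecast of -14.0 kcal/mol for the end minus the start in electronic energy lay 11.6 kcal/mol too low. The guess for the forming bond at the transition state, 2.25 Å, proved 0.09 Å too long, and the guess for the breaking bond at the saddle point, 1.87 Å, was 0.10 Å too short.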